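We put three bonds on the board for `[CH2:1]=[O+:5][O-:4].C(CC[OH:7])CC1CCC1>>C(CC[O:7][CH2:1][O:5][OH:4])CC1CCC1`: C1-O7 forms, O4-H7 forms and O7-H7 breaks. As drawn, from left to right, this step is an addition of the O-H bond of a single water or alcohol molecule across a carbonyl oxide, computed in the gas phase. Partner A is `[CH2:1]=[O+:5][O-:4]`, which bears C1, O4 and O5, and partner B is `[OH:7]CCCCC1CCC1`, which bears O7 and H7.

Let us read the drawing slowly. In partner A, C1 is a methylene end, double-bonded to O5, which carries the formal positive charge, and the terminal O4 carries the formal negative charge. In partner B, O7 is a hydroxyl oxygen at the end of a chain of four carbons. That chain ends in a four-membered carbon ring. In the product, C1 is bonded to both O7 and O5, and C1-O5 drops to a single bond. H7 has to pass from O7 to O4.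

That leaves us with several open questions. Which pairing of filled and empty orbitals across the two partners is the closer one? How long are the three bonds at the saddle point, and how far has each come? Does a single stage carry all of this?

We begin with the orbitals, where the gap from the HOMO of partner A to the LUMO of partner B at B3LYP-D3(BJ)/def2-SVP, 8.0 eV, is larger than the gap from the HOMO of partner B to the LUMO of partner A at B3LYP-D3(BJ)/def2-SVP, 4.7 eV. Now we turn to the saddle point, which has a single imaginary frequency of 280i cm-1. The optimised structure has lengths of 2.05 Å for C1-O7 and 1.58 Å for O4-H7 and 1.04 Å for O7-H7 at the transition state. We compare the breaking bond with its starting point, an O7-H7 distance of 0.98 Å at the reactant end of the path.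

To judge progress we need a measure, and here the bond orders are of Wiberg's kind, in the IAO basis, at B3LYP-D3(BJ)/def2-SVP. Take the new bond to C1: C1-O7 stands at 29% of its change in bond order at the transition state. For the two bonds to H7, O4-H7 and O7-H7 are about equally far along at the transition state, and along the path O4-H7 and O7-H7 change together. Over all three, the three forming and breaking bonds have made 19% of their change in bond order on average at the transition state, and the saddle point is early. As for our question on stages, the path runs in one stage.

Now we come to the energies. The setting, unless another is named: electronic energy, ωB97M-V/def2-TZVP//B3LYP-D3(BJ)/def2-SVP, the gas phase, with a barrier measured from the separated molecules. What does it cost to bend each partner into its shape at the saddle point? The electronic distortion energy of partner A at B3LYP-D3(BJ)/def2-SVP in the gas phase, 11.1 kcal/mol, is larger than that of partner B, 2.9 kcal/mol. Against that cost we set an electronic interaction energy of -24.8 kcal/mol between the two distorted partners at the transition state at B3LYP-D3(BJ)/def2-SVP in the gas phase.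

How high is the climb? The calculation gives a barrier that comes to 2.3 kcal/mol in electronic energy above the complex of the two partners at ωB97M-V/def2-TZVP//B3LYP-D3(BJ)/def2-SVP in the gas phase. The same saddle point carries a barrier that comes to -8.9 kcal/mol in electronic energy above the separated molecules at ωB97M-V/def2-TZVP//B3LYP-D3(BJ)/def2-SVP in the gas phase. Counted from the separated molecules this barrier is negative: the two first bind to a complex 11.2 kcal/mol below them, and the saddle point still lies below where they started. And where does the step end? It closes with a reaction energy of -56.1 kcal/mol in electronic energy between the separate, relaxed molecules of the two sides at ωB97M-V/def2-TZVP//B3LYP-D3(BJ)/def2-SVP in the gas phase.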